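Read the groups at the two reacting carbons in `C/[C:3]([CH:2]=[CH2:6])=[CH:9]/[C:8](C)=[C:4]=O>>C[C:3]1=[CH:2][CH2:6][C:4](=O)[C:8](C)=[CH:9]1`: you see C4, the ketene carbon, with its oxygen and with C8, which bears a methyl group, and you see C6, the methylene end of a vinyl group. As drawn, from left to right, this step is a six-electron ring closure of a dienylketene to a cyclohexa-2,4-dienone. What is the molecule on the left? An open chain: C3 carries another methyl group and the vinyl group of C2 and C6, and a double bond joins it to C9, which is bonded to C8. And on the right? A six-membered carbon ring with a ketone. What is new there? One bond, C4-C6, forms. C8-C9 rises to a double bond, and C3-C2 rises to a double bond. What is gone? C4-C8, C9-C3 and C2-C6 each drop to a single bond. In the ring, C4 is the ketone carbon, flanked by the methylene carbon C6 and the methyl-bearing C8. A reaction energy is the difference between the reactant and the product, each at its lowest located minimum; all energies are electronic energies in the gas phase; the geometries come from B3LYP-D3(BJ)/def2-SVP and stay the same at both levels. The reaction energy of this step is -29.8 kcal/mol at M06-2X/def2-TZVP, -32.0 kcal/mol at ωB97M-V/def2-TZVP, a shift of -2.2 kcal/mol. For this class (127 counted steps), the median shift is -2.3 kcal/mol, with eight of ten between -3.1 kcal/mol and -1.8 kcal/mol; this step is among those counted and lies inside that span. With a further step of this class in hand, the reaction energy at ωB97M-V/def2-TZVP is estimated as the one at M06-2X/def2-TZVP less 2.3 kcal/mol, give or take 0.8 kcal/mol (how far that span reaches from its median); such a margin covers the move from one level to the other and says nothing of the error left at the second. Applied to this step, the rule turns -29.8 kcal/mol into -32.1 kcal/mol (less 2.3 kcal/mol); the value computed at ωB97M-V/def2-TZVP is -32.0 kcal/mol; the two values lie 0.1 kcal/mol apart, inside the margin.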